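What happens when these two molecules meet, `[N-:1]=[N+:6]=[O:2].c1ccc(C[C:3]#[CH:9])nc1>>c1ccc(C[c:3]2[n:1][n:6][o:2][cH:9]2)nc1`, and how high is the climb?

The forecaster thought at once that the nitrogen-nitrogen-oxygen chain would be a reluctant reactant. Before we follow that thought, let us read the drawing slowly. As drawn, from left to right, this step is a 1,3-dipolar cycloaddition of nitrous oxide to an alkyne. Here partner A is `[N-:1]=[N+:6]=[O:2]`, which bears N1, O2 and N6, and partner B is `[CH:9]#[C:3]Cc1ccccn1`, which bears C3 and C9. The chain runs from N1 through N6 to O2, so N1 and O2 are its two ends. C9 carries the terminal hydrogen of the alkyne, and C3 carries the methylene group that leads to the pyridine ring. Each end of the chain meets one alkyne carbon: N1 bonds to C3 and O2 bonds to C9. Two bonds form, and a ring of five atoms closes.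

Now back to the forecaster, who had nothing but these structures. The forecaster reasoned that both ends of the chain would be electronegative and that bending it away from linear would cost a great deal. The forecaster judged that the alkyne would behave like a simple alkyl-substituted one. It reasoned that the methylene group would insulate the pyridine ring from the triple bond. It concluded that the loss of the linear form would weigh on the barrier.

The forecaster thought that the terminal nitrogen would be the more nucleophilic and more polarizable end, but it was probably mistaken about the nucleophilic end, which in nitrous oxide is usually taken to be the oxygen. It reasoned that C3 would carry the larger coefficient in the occupied orbital of the alkyne and that C9 would be the better electrophilic site, but this polarity is probably backwards, since an alkyl group usually puts that larger coefficient on the terminal carbon, C9. It expected N1-C3 to be the shorter of the two forming bonds at the transition state, and it argued that O2-C9 would stay the longer one because oxygen would be the poorer bond former at long range. The forecaster pictured both bonds still well beyond their final lengths, and it judged that the transition state would be central.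

Now to the calculation, where the setting, unless another is named: electronic energy, ωB97M-V/def2-TZVP//B3LYP-D3(BJ)/def2-SVP, the gas phase, with a barrier measured from the separated molecules. One figure for the climb is a barrier of 24.2 kcal/mol at B3LYP-D3(BJ)/def2-SVP in the gas phase, in electronic energy, above the separated molecules. The second figure is a barrier of 29.4 kcal/mol at ωB97M-V/def2-TZVP//B3LYP-D3(BJ)/def2-SVP in the gas phase, in electronic energy, above the separated molecules. The blind forecast of 28.0 kcal/mol for the barrier in electronic energy above the separated molecules at ωB97M-V/def2-TZVP//B3LYP-D3(BJ)/def2-SVP in the gas phase was 1.4 kcal/mol too low, which counts as a hit. The whole path ends at a -45.5 kcal/mol reaction energy at ωB97M-V/def2-TZVP//B3LYP-D3(BJ)/def2-SVP in the gas phase, in electronic energy, between the separate, relaxed molecules of the two sides.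

What does deforming each molecule cost on the way up? The electronic distortion energy of partner A at B3LYP-D3(BJ)/def2-SVP in the gas phase, 30.8 kcal/mol, is larger than that of partner B, 9.3 kcal/mol. Against that cost stands an electronic interaction energy of -16.0 kcal/mol between the two distorted partners at the transition state at B3LYP-D3(BJ)/def2-SVP in the gas phase. Which pair of frontier orbitals lies closer in energy? The gap from the HOMO of partner A to the LUMO of partner B at B3LYP-D3(BJ)/def2-SVP, 8.4 eV, is larger than the gap from the HOMO of partner B to the LUMO of partner A at B3LYP-D3(BJ)/def2-SVP, 6.5 eV. For the bookkeeping of electrons and bonds, bond orders are Wiberg bond orders in the IAO basis and charges are IAO charges, at B3LYP-D3(BJ)/def2-SVP. Charge crosses between the two molecules at the saddle point: partner A has taken up 0.10 e of charge at the transition state, and partner B has given up 0.10 e of charge at the transition state.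

Next come the two new bonds, one at a time. The optimised structure has N1-C3 measuring 2.04 Å at the transition state. The forecast of 2.05 Å for N1-C3 was 0.01 Å too long, which counts as a hit. The other new bond shows O2-C9 measuring 2.10 Å. The forecast of 2.25 Å for O2-C9 was 0.15 Å too long, which counts as a hit. The path ends with N1-C3 measuring 1.38 Å at the product end of the path and O2-C9 measuring 1.33 Å.

How far have the bonds come at the saddle point? The bond order of N1-C3 at the transition state, 0.37, is larger than that of O2-C9, 0.30. Inside the chain and the alkyne, the calculation has an O2-N6 bond order of 1.42 at the transition state, an N6-N1 bond order of 2.13 and a C9-C3 bond order of 2.47. N1-C3 has made 30% of its change in bond order, and O2-C9 has made 25% of its change in bond order. The two forming bonds have made 28% of their change in bond order on average, with a synchronicity of 0.92 at the transition state. At the transition state, N1-C3 and O2-C9 are about equally far along, and along the path the bonds change in one stage. The blind forecast that the transition state would be central does not hold: the saddle point is early.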